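Take this reaction and ask which bonds have to be made and which have to give way: `C[C:3](Cl)=[C:2]=O.CCC(C)=[C:4]=[O:8]>>CC/C(C)=[C:4]1/[C@@:3](C)(Cl)[C:2](=O)[O:8]1`. What has to be made? C3-C4 forms between the two molecules, and C2-O8 forms between them as well. What gives way? C3-C2 drops to a single bond, and C4-O8 drops to a single bond. Every atom of both molecules ends up in the one product.

Now read the two molecules one at a time. In the left one, C3 carries a methyl group and a chlorine and is double-bonded to C2, and C2 is double-bonded in turn to an oxygen. The right one has the same arrangement: C4 stands between O8 and a carbon bearing a methyl and an ethyl group, with a double bond to each. You are looking at two ketenes.

How does each atom keep its count of bonds? Go round them with me. C3 gives up one bond to C2 and takes one to C4, so it ends with four single bonds. C2 gives up one bond to C3, takes one to O8, and keeps its double bond to the outer oxygen. O8 gives up one bond to C4 and takes one to C2, so it ends with two single bonds. C4 gives up one bond to O8, takes one to C3, and keeps its double bond to the carbon with the methyl and ethyl groups.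

What do you get? The product holds a four-membered ring of three carbons and one oxygen. Going round it you meet C4, C3, C2 and O8. C2 is now the carbonyl carbon of a lactone, and C3, with four different groups on it, is a stereocentre. One saddle point links the complex of the two molecules with this product. How high is that saddle point?

Each number in a solvent rests on single points at the gas-phase geometries, in electronic energy at B3LYP-D3(BJ)/def2-SVP, and is set against the gas phase; the barrier is counted from the complex of the two partners; up to 0.5 kcal/mol counts as about the same. For this saddle point the calculation arrives at a barrier of 25.4 kcal/mol in the gas phase. Acetonitrile lowers the barrier by 0.6 kcal/mol in the conductor-like model and lowers it by 0.6 kcal/mol in SMD. Toluene lowers the barrier by 0.3 kcal/mol in the conductor-like model and lowers it by 0.4 kcal/mol in SMD: both count as about the same as in the gas phase. Between the two solvents in the conductor-like model the barrier differs by 0.3 kcal/mol, which counts as about the same. By charge is meant the IAO charge. The labelled atoms as drawn are C2 and C3 of the chlorine-bearing molecule and C4 and O8 of the other: C3-C4 forms, C2-O8 forms, C3-C2 drops to a single bond and C4-O8 drops to a single bond. Signs aside, the labelled atoms bear about as much charge at the transition state as at the reactant end of the path. Take 100 steps computed alike whose labelled atoms bear about as much charge, signs aside, at the transition state: acetonitrile in the conductor-like model lowers the barrier in 48 of them, leaves it about the same in 35 and raises it in 17; this step is among the 48 with the lower barrier; in SMD acetonitrile lowers this step's barrier.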